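`Oc1ccc(/[CH:9]=[CH:3]\[CH2:8][O:4][CH:6]=[CH2:1])cc1`

The ring in which the bonds change is made of six atoms, C1, C6, O4, C8, C3 and C9, and at the transition state of this step it has the shape of a boat. In the reactant, `Oc1ccc(/[CH:9]=[CH:3]\[CH2:8][O:4][CH:6]=[CH2:1])cc1`, the same six atoms form an open chain. C1 is a terminal methylene carbon, double-bonded to C6. C6 carries one hydrogen and is joined to the ether oxygen O4, which is joined in turn to the methylene carbon C8. C8 is joined to C3, and C3 is double-bonded to C9. The two ends of the chain are therefore C1 and C9.

C9 carries one hydrogen and a para-hydroxyphenyl group, and this is the one group other than hydrogen on the six atoms. The hydroxyl group stands on the benzene ring, para to the ring carbon that bears C9. As drawn, this aryl group and C8 lie on the same side of the double bond between C3 and C9.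

In this step a new bond, C1-C9, forms between the two ends of the chain, and O4-C8 breaks in the middle of it. C6-O4 rises to a double bond, and C8-C3 rises to a double bond. C1-C6 drops to a single bond, and C3-C9 drops to a single bond.

The product is `Oc1ccc([C@@H:9]([CH2:1][CH:6]=[O:4])[CH:3]=[CH2:8])cc1`, a neutral isomer of the reactant and an aldehyde. C6 is now the aldehyde carbon, with O4 as its carbonyl oxygen, and C1 is a methylene group between C6 and C9. C3 and C8 make up a terminal vinyl group on C9, with C8 as its methylene end. The para-hydroxyphenyl group remains on C9, which now bears four different substituents: hydrogen, the aryl group, the vinyl group and the carbon chain of the aldehyde. C9 is thus a stereocentre, with the configuration as drawn.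

A card of this reaction's class is counted over 49 reactions that we have computed ourselves, each with a path that joins its two ends; each is, as drawn, a Claisen-type [3,3]-sigmatropic rearrangement of an allyl vinyl or allyl aryl ether, sulfide or amine; all of them are computed here along the path that passes through a boat-shaped saddle point, start from a 6-substituted allyl vinyl ether, and vary in the (Z) group on the end carbon of the allyl part. A barrier counts from the minimum at the reactant end of the path; all energies are electronic, at ωB97M-V/def2-TZVP//B3LYP-D3(BJ)/def2-SVP in the gas phase. The card's median barrier is 39.8 kcal/mol, and eight of ten of its barriers lie between 37.4 kcal/mol and 41.1 kcal/mol. With each member left out in turn, the median of the others misses its barrier by 1.4 kcal/mol on the mean and comes within two kcal/mol for 82% of them. The card's estimate for this reaction, made without it, comes to 39.6 kcal/mol. Computed for this reaction itself, the barrier is 40.2 kcal/mol. Against the card's middle eight tenths this barrier lies inside the span. The estimate came out 0.6 kcal/mol too low, a miss smaller than the card's mean error of 1.4 kcal/mol. At the saddle point, for C1-C9 the card's middle eight tenths run from 2.44 Å to 2.52 Å, the card's estimate is 2.49 Å, the calculated length 2.52 Å; for O4-C8 the card's middle eight tenths run from 1.97 Å to 2.10 Å, the card's estimate is 2.03 Å, the calculated length 2.06 Å. By how far its bonds have changed, this is a central transition state.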